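The forecaster could see the two drawn structures, the list of bonds that change, the method and the medium; it could see no energy, no distance and no bond order from the calculation. The reactant is `C[C-:9]=[N+:1]=[C:8](O)[C:3](C)=[CH2:2]`. In it the carbon C9 carries a formal negative charge and a methyl group, the nitrogen N1 carries a formal positive charge, and C8 bears a hydroxyl group and is joined to C3. C3 carries a methyl group and a double bond to the terminal methylene carbon C2. The product is `C[C:9]1=[N:1][C:8](O)=[C:3](C)[CH2:2]1`, a ring of five atoms made of C9, N1, C8, C3 and C2. Only one bond is new in the drawing: C2-C9 forms. Along the chain, C2-C3 drops to a single bond, C8-C3 rises to a double bond, and C8-N1 drops to a single bond.

From these structures the forecaster reasoned that the only event would be the swing of C9 toward C2. It reasoned that the charged unit should already be high in energy and that its two ends should lie close to each other across the short tether. Ring closure was expected to remove the separation of charge while a strong single bond is built. The forecaster thought that the hydroxyl group on C8 would steady the starting structure and so add something to the barrier. It thought that the methyl group on C9 would make that carbon the keener partner, and it assumed that the methyl group on C3 would stay a spectator. The net barrier was therefore expected to lie below the usual pericyclic range. The forecaster argued that a reaction releasing so much energy should have a transition state that looks like the reactant. The gap between C2 and C9 should then still be long at the saddle point, with the new bond only beginning to form.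

Now the calculation, beginning with geometry. For the course of the closure, the path has a single stage. The saddle point shows a C2-C9 distance of 2.48 Å at the transition state, and the finished ring has a C2-C9 distance of 1.51 Å at the product end of the path. For the electronic quantities, the charges are IAO charges and the bond orders are of Wiberg's kind, in the IAO basis, at B3LYP-D3(BJ)/def2-SVP. At the saddle point the calculation gives C2-C9 with a bond order of 0.29 at the transition state, and C2-C9 has made 23% of its change in bond order. The other three bonds of the chain show C2-C3 with a bond order of 1.59, C8-C3 with a bond order of 1.22 and C8-N1 with a bond order of 1.41. The two carbons that meet carry -0.07 e on C9 at the reactant end of the path and -0.31 e on C2. At the top of the path the calculation gives 0.00 e on C9 at the transition state and -0.30 e on C2.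

The next question is how high the saddle point lies. For the energies, the level is ωB97M-V/def2-TZVP//B3LYP-D3(BJ)/def2-SVP in the gas phase and the energies are given in electronic energy, unless something else is named; a barrier is counted from the minimum at the reactant end of the path. The calculation gives a 6.7 kcal/mol barrier in electronic energy above the minimum at the reactant end of the path at ωB97M-V/def2-TZVP//B3LYP-D3(BJ)/def2-SVP in the gas phase. With the other two methods included, on this one geometry the barrier in electronic energy above the minimum at the reactant end of the path in the gas phase comes to 8.4 kcal/mol at B3LYP-D3(BJ)/def2-SVP, 9.1 kcal/mol at M06-2X/def2-TZVP and 6.7 kcal/mol at ωB97M-V/def2-TZVP. The closure as a whole comes with a reaction energy of -56.4 kcal/mol in electronic energy between the minima at the two ends of the path at ωB97M-V/def2-TZVP//B3LYP-D3(BJ)/def2-SVP in the gas phase.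

The verdicts come item by item. On the place of the saddle point along the path: the blind forecast that the transition state would be early holds: the saddle point is early. On the length of the forming bond: the blind forecast of 2.25 Å for C2-C9 at the transition state came out 0.23 Å too short. On the height of the barrier: the blind forecast of 11.0 kcal/mol for the barrier in electronic energy above the minimum at the reactant end of the path at ωB97M-V/def2-TZVP//B3LYP-D3(BJ)/def2-SVP in the gas phase came out 4.3 kcal/mol too high.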